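`O=C[C:5]([CH:9]=[CH2:6])=[CH2:4].C/[N:8]=[CH:1]/C1OCCO1`

One group separates these two reactions, and it stands on C5. The formyl member starts from the diene `O=C[C:5]([CH:9]=[CH2:6])=[CH2:4]`, the methyl member from the diene `C[C:5]([CH:9]=[CH2:6])=[CH2:4]`, and each meets the same partner, `C/[N:8]=[CH:1]/C1OCCO1`. For the formyl member the step as drawn is `O=C[C:5]([CH:9]=[CH2:6])=[CH2:4].C/[N:8]=[CH:1]/C1OCCO1>>C[N:8]1[CH2:4][C:5](C=O)=[CH:9][CH2:6][C@@H:1]1C1OCCO1`.

Before any number, the drawing has to be read. Two bonds form, C6-C1 and C4-N8, and a ring of six atoms closes in the product. In the same step C1-N8 drops to a single bond, C5-C4 drops to a single bond, C6-C9 drops to a single bond and C9-C5 rises to a double bond. Where does the varied group sit relative to all this? C5 gains no new bond of its own. C5 is joined to C4, which takes the new bond to N8. C6, which takes the new bond to C1, is joined to C9, and C9 is joined to C5.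

Three things have to be found out. Does a change on this atom touch the barrier at all, and in which direction? Does it reach both new bonds, or one of them? Does the end of the step shift with it?

The barrier needs its terms fixed. What follows is electronic energy at ωB97M-V/def2-TZVP on geometries from B3LYP-D3(BJ)/def2-SVP in the gas phase, with each barrier counted from the separated molecules, wherever nothing else is named. In the calculation, from the methyl member to the formyl member the barrier in electronic energy above the separated molecules at ωB97M-V/def2-TZVP//B3LYP-D3(BJ)/def2-SVP in the gas phase goes down by 7.6 kcal/mol, from 26.1 kcal/mol to 18.5 kcal/mol.

A barrier by itself names no bond. What has to be inspected next is each transition state, one forming bond at a time. In each member the reacting atoms form a ring of six atoms there, endo.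

The neighbour of C5 is C4. The bond to ask about next is C4-N8. How long is it at each saddle point? C4-N8 at the transition state of the methyl member, 2.16 Å, is longer than that bond at the transition state of the formyl member, 1.99 Å. A length is one measure, and bond order is a second. The bond orders are of Wiberg's kind, in the IAO basis, at B3LYP-D3(BJ)/def2-SVP. On that measure, the share of its change in bond order that C4-N8 has made at the transition state of the methyl member, 37%, is smaller than that at the transition state of the formyl member, 46%.

Now the other forming bond, C6-C1, with C9 between C6 and the varied group. What does its length show? C6-C1 at the transition state of the formyl member, 2.37 Å, is longer than that bond at the transition state of the methyl member, 2.11 Å. And its share of the change? The share of its change in bond order that C6-C1 has made at the transition state of the formyl member, 27%, is smaller than that at the transition state of the methyl member, 43%.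

Does one new bond run ahead of the other within the formyl member? C4-N8 is further along than C6-C1 at the transition state of the formyl member. Where on the path do the saddle points stand? The transition state is early in both members.

What remains is the end of the step, and the calculation finds that the reaction energy in electronic energy between the separate, relaxed molecules of the two sides at ωB97M-V/def2-TZVP//B3LYP-D3(BJ)/def2-SVP in the gas phase for the methyl member, -35.1 kcal/mol, is higher than that for the formyl member, -40.4 kcal/mol.

And the C6-C1 distance at the transition state, does it go with the barrier in this pair?

In this pair the lower barrier in electronic energy above the separated molecules at ωB97M-V/def2-TZVP//B3LYP-D3(BJ)/def2-SVP in the gas phase goes with the longer C6-C1 distance at the transition state.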